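Let us start with what stands on the board. One partner is `[CH:9]#[C:2]OC`, an alkyne whose inner carbon C2 carries a methoxy group and whose outer carbon C9 carries a single hydrogen. The other partner is `C=[CH2:4]`, plain ethylene, and on its carbon C4 sits the hydrogen H4 that we need to follow. The product is `C=[CH:4][C:2](=[CH2:9])OC`. In it the vinyl group hangs on C2, the methoxy group is still on C2, and H4 has ended up on C9.

We can read the bond changes straight off the drawings. C2-C4 forms. C9-H4 forms. C4-H4 breaks. C2-C9 is drawn triple in the alkyne and double in the product. The double bond of ethylene is drawn the same on both sides. The four reacting atoms C2, C4, H4 and C9 close a ring of four atoms at the transition state.

What would one say from the structures alone? The forecaster reasoned that a four-membered cyclic arrangement with no relief from the ethylene double bond should cost a great deal of energy. It thought that the methoxy group could only ease part of this cost. The forecaster pictured ethylene pushing its electrons toward C2, so that the carbon-carbon bond would be made before the hydrogen moves. It reasoned that this would leave C4 positive (a mistake, since such a push puts the positive charge on the other ethylene carbon) and C9 negative in character, which should then send H4 across like a proton. The hydrogen jump was expected to be one short movement, so its breaking part and its forming part should advance side by side. From this the forecaster inferred a path in two stages through one transition state, and it expected that transition state to be central in overall progress.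

Now we walk the path, and we need our conventions on the board. For the energies, the level is B3LYP-D3(BJ)/def2-SVP in the gas phase and the energies are given in electronic energy, unless something else is named; a barrier is counted from the complex of the two partners. For the bonds, bond orders are Wiberg bond orders in the IAO basis and charges are IAO charges.

We look at the three changing bonds on the way up, and we watch where H4 stands relative to its two carbons: 24% into the stretch of the path in which the bonds change, the electronic energy at B3LYP-D3(BJ)/def2-SVP in the gas phase stands at 59.1 kcal/mol above the complex of the two partners; C9-H4 is 2.22 Å long (bond order 0.01), C2-C4 is 1.99 Å long (0.28), C4-H4 is 1.11 Å long (0.75).

How high is the top? At the saddle point we find a barrier of 66.6 kcal/mol in electronic energy above the complex of the two partners at B3LYP-D3(BJ)/def2-SVP in the gas phase. Beside it, on the same geometries, stands a barrier of 67.4 kcal/mol in electronic energy above the complex of the two partners at ωB97M-V/def2-TZVP//B3LYP-D3(BJ)/def2-SVP in the gas phase. As for the height, the blind forecast of 48.0 kcal/mol for the barrier in electronic energy above the complex of the two partners at B3LYP-D3(BJ)/def2-SVP in the gas phase came out 18.6 kcal/mol too low.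

Where does the top lie in the stretch? The transition state comes at 41% of the stretch of the path in which the bonds change. On its position, the blind forecast that the transition state would be central does not hold: judged by how far the bond changes have come, the transition state is early.

What do the two bonds of H4 do relative to each other? The forecast that the two bonds would change together along the path does not hold: along the path C4-H4 changes before C9-H4.

Next we go to the product end and ask where the hydrogen is there, and what the carbon-carbon bond looks like: 96% into the stretch of the path in which the bonds change, the electronic energy at B3LYP-D3(BJ)/def2-SVP in the gas phase stands at 18.0 kcal/mol above the complex of the two partners; C9-H4 is 1.21 Å long (bond order 0.70), C2-C4 is 1.50 Å long (1.05), C4-H4 is 2.37 Å long (0.00).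

That leaves the overall form of the path. The blind forecast that the path would run in two stages holds: the path runs in two stages through a single transition state, with no minimum between them.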